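Start with what hangs on the reacting carbons. In the diene `[CH2:6]=[CH:4]/[CH:2]=[CH:5]\OC` the methoxy group sits on C5, one terminus of the four-carbon chain C5, C2, C4, C6; the other terminus, C6, is a plain methylene end. In the dienophile `O=C1[CH:1]=[CH:7]CO1`, a five-membered lactone, C1 is attached to the carbonyl carbon and C7 to the ring methylene group next to the ring oxygen. Two bonds form, C6-C1 and C5-C7. The bonds C6-C4, C2-C5 and C1-C7 each drop to a single bond, and C4-C2 rises to a double bond. The product is `CO[C@H]1C=CC[C@@H]2C(=O)OC[C@H]12`, a cyclohexene fused to the lactone. At the transition state the reacting atoms form a ring of six atoms, and the approach is endo.

How high would one put the climb from the drawings alone? The forecaster reasoned that the methoxy group should push electron density toward C6, and that the ester should make C7 the more electrophilic carbon of the alkene. Since C6 bonds to C1, the forecaster judged this the mismatched pairing and expected the barrier to go up somewhat for it. It also thought that the cis geometry would turn the methoxy group inward and hamper the approach at C5, and that the lactone would be only a middling acceptor. For the reaction energy the forecaster expected the usual large release from trading two pi bonds for two sigma bonds, and it thought that the conjugation given up in both partners would trim it somewhat.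

A convention before any energy: energies are given in electronic energy at ωB97M-V/def2-TZVP//B3LYP-D3(BJ)/def2-SVP in the gas phase, unless something else is named, and a barrier is counted from the separated molecules. For this saddle point the calculation finds a barrier of 23.4 kcal/mol in electronic energy above the separated molecules at ωB97M-V/def2-TZVP//B3LYP-D3(BJ)/def2-SVP in the gas phase. The blind forecast of 22.0 kcal/mol for the barrier in electronic energy above the separated molecules at ωB97M-V/def2-TZVP//B3LYP-D3(BJ)/def2-SVP in the gas phase came out 1.4 kcal/mol too low, which counts as a hit. On the energy of the product side, the blind forecast of -36.0 kcal/mol for the reaction energy in electronic energy between the separate, relaxed molecules of the two sides at ωB97M-V/def2-TZVP//B3LYP-D3(BJ)/def2-SVP in the gas phase came out 5.5 kcal/mol too high.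

That is only one way to quote this climb. Next comes the vibrational ground level: going from electronic energy to electronic energy with zero-point energy at B3LYP-D3(BJ)/def2-SVP in the gas phase raises the barrier, counted from the separated molecules, by 1.9 kcal/mol. With thermal terms, going from electronic energy to enthalpy at B3LYP-D3(BJ)/def2-SVP in the gas phase moves the barrier, counted from the separated molecules, by 1.0 kcal/mol, which counts as about the same. The free energy of activation is the difference in free energy between the transition state and the starting molecules, and it is the quantity that enters the rate constant. For this saddle point the computed value is a barrier of 39.4 kcal/mol in free energy (harmonic, 1 atm) above the separated molecules at ωB97M-V/def2-TZVP//B3LYP-D3(BJ)/def2-SVP in the gas phase. Treating the low modes after Grimme leaves a barrier of 39.6 kcal/mol in free energy (low modes after Grimme, 1 atm) above the separated molecules at ωB97M-V/def2-TZVP//B3LYP-D3(BJ)/def2-SVP in the gas phase. The standard state is the remaining choice, and there the calculation has a barrier of 37.7 kcal/mol in free energy (low modes after Grimme, 1 M) above the separated molecules at ωB97M-V/def2-TZVP//B3LYP-D3(BJ)/def2-SVP in the gas phase.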